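I start with what is drawn. The reactant is `[H]/N=[CH:9]\[CH:7](C)/[C:6](C)=[CH:1]\O`. C9 is the imine carbon, doubly bonded to nitrogen and singly bonded to C7. C7 is a saturated carbon with a methyl group. C6 sits next to it and carries a methyl group too. C6 is doubly bonded to C1, and C1 bears the hydroxyl group. The product is `[H]/N=[CH:9]\[CH:1](O)/[C:6](C)=[CH:7]\C`. Now C9 hangs on C1, which still bears the hydroxyl group.

I list the changes. C7-C9 breaks. C1-C9 forms. C6-C1 drops to a single bond. C7-C6 rises to a double bond. The imine carbon hops from one end of a three-carbon unit to the other. The reacting atoms C1, C6, C7 and C9 make a ring of four atoms at the transition state.

What would one expect from the drawing alone? The forecaster reasoned that nothing else in the skeleton reorganises, so the path should run through one transition state in one continuous stage. It pictured C9 bridging both ends, and it expected both partial bonds to be present at once. The forecaster thought a shift of this topology should be costly, since the migrating carbon could not overlap with both ends comfortably. The forecaster argued that the hydroxyl group on C1, the methyl groups and the imine nitrogen should pull the cost down. The forecaster judged that the two sides should lie near each other in energy, so the transition state should be central. The forecaster concluded that the two bonds would change together.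

Now I walk the path. I need conventions. For the bonds, the charges are IAO charges and the bond orders are of Wiberg's kind, in the IAO basis. For the energies, barriers are counted from the minimum at the reactant end of the path; unless something else is named they are given in electronic energy, in the gas phase, at B3LYP-D3(BJ)/def2-SVP.

I stop at a point on the reactant side and look at the two bonds to C9. 25% into the stretch of the path in which the bonds change, the electronic energy at B3LYP-D3(BJ)/def2-SVP in the gas phase stands at 54.5 kcal/mol above the minimum at the reactant end of the path; C1-C9 is 2.37 Å long (bond order 0.11), C7-C9 is 1.88 Å long (0.69).

Next I want the top. Where is it? The transition state lies at 49% of the stretch of the path in which the bonds change. On its position: the blind forecast that the transition state would be central holds: judged by how far the bond changes have come, the transition state is central. At that place I compare the two bonds, and at the transition state, C1-C9 is less advanced than C7-C9.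

How high is it? The climb ends in a barrier in electronic energy above the minimum at the reactant end of the path at B3LYP-D3(BJ)/def2-SVP in the gas phase that comes to 69.3 kcal/mol. A second treatment on the same geometry yields a barrier in electronic energy above the minimum at the reactant end of the path at ωB97M-V/def2-TZVP//B3LYP-D3(BJ)/def2-SVP in the gas phase that comes to 76.3 kcal/mol. The blind forecast of 44.0 kcal/mol for the barrier in electronic energy above the minimum at the reactant end of the path at B3LYP-D3(BJ)/def2-SVP in the gas phase was 25.3 kcal/mol too low.

Now the sequence. I ask where each bond reaches its midpoint. C7-C9 is half changed at 35% of the stretch of the path in which the bonds change. C1-C9 is half changed at 63% of that stretch. The blind forecast that the two bonds would change together along the path does not hold: along the path C1-C9 lags behind C7-C9.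

What of the number of stages? The forecast that the path would run in one stage holds: the path has a single stage.

I finish at the product end of the stretch and check the same two bonds to C9 again. 100% into the stretch of the path in which the bonds change, the electronic energy at B3LYP-D3(BJ)/def2-SVP in the gas phase stands at 26.6 kcal/mol above the minimum at the reactant end of the path; C1-C9 is 1.61 Å long (bond order 0.89), C7-C9 is 2.66 Å long (0.04).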